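Which ring of atoms carries the bond changes in `[H]/N=C(/[CH:6]=[O:9])[C:3](C)([OH:5])[CH3:1]>>[H]/N=C(/[CH:6]([OH:9])[CH3:1])[C:3](C)=[O:5]`?

This step is classed by the bonds that change in it: a carbon-carbon bond forms, a hydrogen-oxygen bond forms, a carbon-carbon bond breaks, a hydrogen-oxygen bond breaks, a carbon-oxygen single bond becomes a double bond and a carbon-oxygen double bond becomes a single bond; the other members are steps that start from one molecule, taken from two public data sets and computed anew, that share this pattern. The sorting looks at the changing bonds and at which of them share an atom, at nothing beyond in the molecule; the members hold up to 10 non-hydrogen atoms.

Take the ring at the saddle point: its six reacting atoms are C1, C3, O5, H5, O9 and C6. The reactant is an open-chain molecule built on an imine carbon, whose nitrogen carries a hydrogen. That carbon has two carbon neighbours. One is the aldehyde carbon C6, which holds a hydrogen and the doubly bonded O9. The other is the tertiary alcohol carbon C3, which holds the hydroxyl oxygen O5 with its hydrogen H5, along with two methyl groups. C1 is the carbon of one of these methyl groups. That methyl group moves from C3 to C6: the bond C1-C3 breaks and the bond C6-C1 forms. H5 moves from one oxygen to the other: O5-H5 breaks and O9-H5 forms. C3-O5 rises to a double bond, and C6-O9 drops to a single bond. In the product, C6 is a secondary alcohol carbon bearing the methyl group of C1, and C3 is a ketone carbon bearing one methyl group.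

In this class one molecule passes through the saddle point; level, geometries and harmonic frequencies: B3LYP-D3(BJ)/def2-SVP, gas phase; both barriers count from the minimum at the reactant end of the path. The energy that vibrations keep at absolute zero, the zero-point energy, differs between starting point and saddle point: that difference is added to the electronic barrier. -4.9 kcal/mol: that is the correction of this step, whose barrier is 61.6 kcal/mol in electronic energy and 56.7 kcal/mol with zero-point energy. 162 of this class's steps give a median correction of -3.3 kcal/mol; their middle four fifths span -4.6 kcal/mol to -2.2 kcal/mol; the step told here lies under that range. To estimate a further step of this class, take 3.3 kcal/mol off its electronic barrier and expect to be within 1.3 kcal/mol, as for at least four in five counted steps. Applied here the rule yields 58.3 kcal/mol, the calculation 56.7 kcal/mol; that leaves 1.6 kcal/mol, which is outside the margin. With the geometries unchanged, a better level, ωB97M-V/def2-TZVP, gives this step an electronic barrier of 69.8 kcal/mol.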